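`c12CN(CCc2cccc1)c1nc[c:1]([cH:2]c1)[C:3]([N:7]([c:4]1cccc[c:8]1OC)[CH3:6])=[O:5]`

A benzene ring carrying a methoxy group is joined through C4 to the amide nitrogen N7, which also holds the methyl group C6. The carbonyl carbon C3 links N7 to C1 of a pyridine ring, whose other substituent is a six-membered nitrogen ring fused to a second benzene ring.

`c12CN(CCc2cccc1)c1nc[c:1]([cH:2]c1)[C:3]([N:7]([c:4]1cccc[c:8]1OC)[CH3:6])=[O:5]`

The moving part is C3-N7. No bond forms or breaks: this is a rotation about the carbon-nitrogen bond of an N-aryl amide. Around this bond sit O5, C4 and C6. The neural network potential OrbMol v2 supplied both energies and geometries.

The forecaster saw the structures, the kind of step and a remark on the starting form, and no number. It reasoned that turning about C3-N7 broke the overlap of the nitrogen lone pair with the carbonyl. It judged the barrier lower than in a simple dialkyl amide, as the ring on nitrogen and the pyridine ring with its amino donor both competed for that overlap and crowding destabilised the planar amide. It took the methoxy group at C8 to turn its ring aside with little strain at the saddle. The end form, with C6 by O5 and the two rings face to face, spared the carbonyl oxygen repulsion from the ring's electrons, so the start seemed the less stable isomer. At the saddle it pictured the nitrogen pyramidalising and the axis stretching.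

OrbMol v2 approximates ωB97M-V with def2-TZVPD. C4 and C6 trade places: C4 is on the side of O5 in the form it leaves, C6 in the form it reaches. In the form it leaves the torsion angle O5-C3-N7-C6 is about 165°, at the saddle point 58°, in the form it reaches about 0°. The torsion angle O5-C3-N7-C4 is about -15° in the form it leaves, -87° at the saddle and about -155° in the form it reaches. C3-N7 measures 1.45 Å in the transition structure, against 1.37 Å in the form it leaves and 1.38 Å in the form it reaches. The guess for the axis at the transition state, 1.44 Å, was 0.01 Å too short. The angle sum at N7 moves from 360° through about 350° in the transition structure to 355°. The group joined through C4-N7 turns as well: the twist about C4-N7 (zero when flat) is about 70° in the form it leaves, about 15° in the transition state and about 80° in the form it reaches. A turn about C3-C1 comes with the motion: at the saddle point the twist about C3-C1 (zero when flat) comes to about 5°; it is about 35° in the form it leaves and about 30° in the form it reaches. C3-C1 is 1.49 Å in the form it leaves, 1.47 Å at the saddle point and 1.49 Å in the form it reaches. Only one of the two paths over the top was calculated.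

The energies complete the answer. The zero is the starting form, in gas-phase electronic energy. The computation gives a barrier of 8.7 kcal/mol and 13.2 kcal/mol for the reverse step. The barrier belongs to one starting conformer. Counted from the start, the final form is 4.5 kcal/mol lower. The forecast of -2.0 kcal/mol for the end minus the start came out 2.5 kcal/mol too high. The guess for the barrier, 13.0 kcal/mol, proved 4.3 kcal/mol too high.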